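`C1CC1[NH2+:4][BH3-:1].CCC[CH:2]=[O:5]`

Start with what is on the page. N4 carries a cyclopropyl ring and is bonded to B1, and it also holds H4. B1 holds H1 beside its other hydrogens. The formal charges sit on these two atoms, plus on N4 and minus on B1. In the partner, C2 carries a propyl chain and is double-bonded to O5. The drawn reaction is `C1CC1[NH2+:4][BH3-:1].CCC[CH:2]=[O:5]>>C1CC1[NH:4][BH2:1].CCC[CH2:2][OH:5]`. The step drawn here, read from left to right, is a transfer of two hydrogens from an amine borane to a carbonyl group. Reading the drawing, H4-O5 and H1-C2 form, while H4-N4 and B1-H1 break, and C2-O5 drops to a single bond. Both formal charges are gone on the right.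

The forecaster reasoned that H1 should move as a hydride to C2. It also reasoned that H4 should move as a proton to O5. The forecaster argued that no charge separation would need to build up. It expected the barrier to come mainly from bending both hydrogens into the ring and from partly losing the carbonyl pi bond. The propyl chain was expected to push the barrier up a little. The forecaster judged that the effects of the cyclopropyl ring on the two moving hydrogens would roughly cancel. For the overall energy, the new bonds from hydrogen to carbon and oxygen should outweigh the bonds given up. The forecaster also reasoned that a boron-nitrogen pi interaction in the product would tip the balance downhill.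

Now to the numbers: the level is ωB97M-V/def2-TZVP//B3LYP-D3(BJ)/def2-SVP in the gas phase, the energies are given in electronic energy and a barrier is counted from the separated molecules, unless something else is named. The calculation puts the climb at a 4.4 kcal/mol barrier at ωB97M-V/def2-TZVP//B3LYP-D3(BJ)/def2-SVP in the gas phase, in electronic energy, above the separated molecules. The blind forecast of 23.0 kcal/mol for the barrier in electronic energy above the separated molecules at ωB97M-V/def2-TZVP//B3LYP-D3(BJ)/def2-SVP in the gas phase came out 18.6 kcal/mol too high.

That figure is one of several for the same saddle point. Zero-point energy comes next, with a 3.8 kcal/mol barrier at ωB97M-V/def2-TZVP//B3LYP-D3(BJ)/def2-SVP in the gas phase, in electronic energy with zero-point energy, above the separated molecules. At B3LYP-D3(BJ)/def2-SVP in the gas phase, electronic energy with zero-point energy in place of electronic energy moves the barrier, counted from the separated molecules, by 0.6 kcal/mol: the two values count as about the same.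

The enthalpy of activation is the heat content of the saddle point minus that of the separated molecules, with zero-point and thermal energy included. Here the step has a 3.1 kcal/mol barrier at ωB97M-V/def2-TZVP//B3LYP-D3(BJ)/def2-SVP in the gas phase, in enthalpy, above the separated molecules. At B3LYP-D3(BJ)/def2-SVP in the gas phase, enthalpy in place of electronic energy lowers the barrier, counted from the separated molecules, by 1.3 kcal/mol.

Free energy is the figure a synthetic chemist usually reaches for, and it stands at a 16.3 kcal/mol barrier at ωB97M-V/def2-TZVP//B3LYP-D3(BJ)/def2-SVP in the gas phase, in free energy (harmonic, 1 atm), above the separated molecules. At B3LYP-D3(BJ)/def2-SVP in the gas phase, free energy (harmonic, 1 atm) in place of electronic energy raises the barrier, counted from the separated molecules, by 11.9 kcal/mol. Treating the low modes after Grimme leads to a 16.9 kcal/mol barrier at ωB97M-V/def2-TZVP//B3LYP-D3(BJ)/def2-SVP in the gas phase, in free energy (low modes after Grimme, 1 atm), above the separated molecules. A change of standard state leads to a 14.4 kcal/mol barrier at ωB97M-V/def2-TZVP//B3LYP-D3(BJ)/def2-SVP in the gas phase, in free energy (harmonic, 1 M), above the separated molecules, and the same change with the Grimme low modes to a 15.0 kcal/mol barrier at ωB97M-V/def2-TZVP//B3LYP-D3(BJ)/def2-SVP in the gas phase, in free energy (low modes after Grimme, 1 M), above the separated molecules.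

The last question is where the step leads. The path has a -16.6 kcal/mol reaction energy at ωB97M-V/def2-TZVP//B3LYP-D3(BJ)/def2-SVP in the gas phase, in electronic energy, between the minima at the two ends of the path. The geometry level gives a -16.0 kcal/mol reaction energy at B3LYP-D3(BJ)/def2-SVP in the gas phase, in electronic energy, between the minima at the two ends of the path. The two sides show a -21.3 kcal/mol reaction energy at ωB97M-V/def2-TZVP//B3LYP-D3(BJ)/def2-SVP in the gas phase, in electronic energy, between the separate, relaxed molecules of the two sides. The blind forecast of -27.0 kcal/mol for the reaction energy in electronic energy between the separate, relaxed molecules of the two sides at ωB97M-V/def2-TZVP//B3LYP-D3(BJ)/def2-SVP in the gas phase came out 5.7 kcal/mol too low.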